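Which bonds change in this step, and what barrier does it carry?

Take the step as drawn, and look at the groups sitting on its labelled atoms: `COC(=O)C[C@@:9]1(C(F)(F)F)[CH2:7][C:2](=O)[O:4]1>>COC(=O)C[C:9](C(F)(F)F)=[CH2:7].O=[C:2]=[O:4]`.

The step drawn here, read from left to right, is a loss of carbon dioxide from a beta-lactone ([2+2] cycloreversion to an alkene).

C9 carries the trifluoromethyl group, and it also carries a methylene that leads on to a methyl ester; these two groups stand outside the ring. C9 is bonded as well to O4 and to C7. Its four neighbours all differ, so C9 is a stereocentre in the reactant. C7 is a methylene, with two hydrogens, lying between C9 and C2. C2 is the carbonyl carbon of the lactone: it holds an oxygen by a double bond outside the ring, and its single bond to O4 closes the ring. Count round the ring and you pass C9, C7, C2 and O4, so the reactant holds a four-membered ring with one oxygen in it.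

Two bonds of that ring break in this step: C7-C2 and C9-O4. They are opposite edges of the ring and share no atom. The other two ring bonds stay in place: C7-C9 rises to a double bond, and O4-C2 rises to a double bond. The new alkene has C7 as a terminal methylene doubly bonded to C9, which now bears the trifluoromethyl group and the ester arm. C2 leaves bearing two doubly bonded oxygens, O4 and its carbonyl oxygen, as carbon dioxide. The ester group at the end of the arm is drawn identically on both sides of the arrow.

Counted from the reactant at its lowest located minimum: electronic energies, gas phase, geometries from B3LYP-D3(BJ)/def2-SVP throughout.

This step's barrier is 42.2 kcal/mol at B3LYP/def2-SVP and 41.3 kcal/mol at B3LYP-D3(BJ)/def2-SVP: it moves by -0.9 kcal/mol.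

The class's own record, 167 steps computed alike: a median move of -0.8 kcal/mol, eight of ten from -1.3 kcal/mol to -0.5 kcal/mol: this step lies inside that span.

What to allow for on a next step of this class computed alike: 0.5 kcal/mol around the barrier at B3LYP/def2-SVP with the class's median added, as in eight of ten or more of these steps.

On this step itself 42.2 kcal/mol with the median added gives 41.4 kcal/mol, 0.1 kcal/mol from the 41.3 kcal/mol at B3LYP-D3(BJ)/def2-SVP: within that allowance; with nothing added the two barriers lie 0.9 kcal/mol apart; this step is one of the 167 steps counted.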